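What sits on the reacting atoms? The diene `F[C:7]([CH:4]=[CH2:8])=[CH2:2]` carries fluorine on C7. C7 is bonded to the methylene end C2 and to C4, and C4 is bonded to the methylene end C8. The dienophile `N#CCOC(=O)[CH:3]=[CH2:5]` carries the ester group on C3, next to the methylene end C5, and the alkoxy part of that ester ends in a cyano group.

Which bonds can form? The two ends of the diene can meet the two alkene carbons in two ways. One pairing gives the meta paths, here the exo meta member: `F[C:7]([CH:4]=[CH2:8])=[CH2:2].N#CCOC(=O)[CH:3]=[CH2:5]>>N#CCOC(=O)[C@H:3]1[CH2:2][C:7](F)=[CH:4][CH2:8][CH2:5]1`. There C8-C5 and C2-C3 form, so one ring atom, C2, stands between the ester-bearing carbon and the fluorine-bearing carbon. The other pairing gives the para paths, here the exo para member: `F[C:7]([CH:4]=[CH2:8])=[CH2:2].N#CCOC(=O)[CH:3]=[CH2:5]>>N#CCOC(=O)[C@H:3]1[CH2:8][CH:4]=[C:7](F)[CH2:2][CH2:5]1`. There C8-C3 and C2-C5 form, so two ring atoms stand between those carbons on either side. In every case C4-C7 rises to a double bond. C8-C4 drops to a single bond, as do C7-C2 and C3-C5. Each pairing has an exo and an endo member, four paths in all, and at each transition state the reacting atoms form a ring of six atoms.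

What would one expect from the structures? The forecaster reasoned that fluorine on C7 would raise the orbital coefficient of C8 above that of C2, which is probably the wrong way round, as a π donor on C7 should give C2 the larger coefficient in the highest occupied orbital. The forecaster expected that the largest unoccupied coefficient of the dienophile would sit on C5. The forecaster judged that joining C8 to C3 and C2 to C5 would give the best orbital match, and that the meta paths should sit above the para paths. Overlap between the carbonyl carbon and C4 and C7 should lower the endo barrier within each pairing. The forecaster expected that the endo para path would be lowest, the exo para path next, then the endo meta path, with the exo meta path highest.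

Energies are given in electronic energy at ωB97M-V/def2-TZVP//B3LYP-D3(BJ)/def2-SVP in the gas phase, unless something else is named, and a barrier is counted from the separated molecules. The blind forecast that the barriers would rise in the order the endo para path, the exo para path, the endo meta path and the exo meta path holds as far as the calculation tells them apart: in rising order of the barrier in electronic energy above the separated molecules at ωB97M-V/def2-TZVP//B3LYP-D3(BJ)/def2-SVP in the gas phase: the endo para path, 15.2 kcal/mol, and the exo para path, 16.1 kcal/mol, about the same; the endo meta path, 17.3 kcal/mol, and the exo meta path, 17.3 kcal/mol, about the same.

How do the paths stand against each other? Within the para pairing, the barrier in electronic energy above the separated molecules at ωB97M-V/def2-TZVP//B3LYP-D3(BJ)/def2-SVP in the gas phase of the endo para path and that of the exo para path lie 0.9 kcal/mol apart, which counts as about the same. For these two paths, the endo para path and the exo para path lie too close to name a winner. Turning to the endo meta path, the barrier in electronic energy above the separated molecules at ωB97M-V/def2-TZVP//B3LYP-D3(BJ)/def2-SVP in the gas phase of the endo para path lies 2.1 kcal/mol below that of the endo meta path. For the exo meta path, the barrier in electronic energy above the separated molecules at ωB97M-V/def2-TZVP//B3LYP-D3(BJ)/def2-SVP in the gas phase of the endo para path lies 2.1 kcal/mol below that of the exo meta path.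

What do the transition states look like? For their bonds, the bond orders are of Wiberg's kind, in the IAO basis, at B3LYP-D3(BJ)/def2-SVP. On the endo para path, C8-C3 has covered 22% of the way to its product bond order at the transition state of the endo para path, and C2-C5 has covered 47% of the way to its product bond order. On average the two forming bonds stand at 34% of their change in bond order. The exo para structure comes next: C8-C3 has covered 24% of the way to its product bond order at the transition state of the exo para path, and C2-C5 has covered 46% of the way to its product bond order. On average the two forming bonds stand at 35% of their change in bond order.

And the meta pairing, with its other two forming bonds? In the endo meta structure, C8-C5 has covered 46% of the way to its product bond order at the transition state of the endo meta path, and C2-C3 has covered 26% of the way to its product bond order. On average the two forming bonds stand at 36% of their change in bond order. The exo meta structure has its own values: C8-C5 has covered 45% of the way to its product bond order at the transition state of the exo meta path, and C2-C3 has covered 27% of the way to its product bond order. On average the two forming bonds stand at 36% of their change in bond order.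

Where do these structures stand along the path? The transition state is early in all four paths.

How evenly do the two forming bonds move? In rising order of the synchronicity at the transition state: the endo para path, 0.63, and the exo para path, 0.67, about the same; the endo meta path, 0.73, and the exo meta path, 0.74, about the same.

How do the reaction energies of the four products compare? In rising order of the reaction energy in electronic energy between the separate, relaxed molecules of the two sides at ωB97M-V/def2-TZVP//B3LYP-D3(BJ)/def2-SVP in the gas phase: the endo meta path, -47.3 kcal/mol, and the exo meta path, -47.3 kcal/mol, and the endo para path, -47.1 kcal/mol, and the exo para path, -47.1 kcal/mol, about the same.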